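`C[C:1]#[C:4]C.Brc1ccc([S:2][OH:7])cc1>>C/[CH:1]=[C:4](\C)[S@:2](c1ccc(Br)cc1)=[O:7]`

`C[C:1]#[C:4]C.C[Si](C)(C)C[S:2][OH:7]>>C[Si](C)(C)C[S@:2](/[C:4](C)=[CH:1]/C)=[O:7]`

One class holds both reactions shown: taken from left to right as drawn, either one is a syn addition of a sulfenic acid to an alkyne over five centres, giving the vinyl sulfoxide.

The single change between the two reactions is the group on S2: a 4-bromophenyl group in the 4-bromophenyl member, a (trimethylsilyl)methyl group in the (trimethylsilyl)methyl member. On the left-hand side of each reaction stand two molecules: the alkyne, with C1 and C4 joined by a triple bond and one methyl group on each, and the sulfenic acid, in which S2 bears the varied group and O7, and O7 bears H7. On the right-hand side stands one molecule, the vinyl sulfoxide. In both members its new bonds are C1-H7 and C4-S2, and O7-H7 is lost. C1-C4 drops from a triple to a double bond. The bond between sulfur and oxygen, drawn single on the left, is drawn double on the right. On both sides the varied group stands directly on S2, an atom whose bonds change. In the 4-bromophenyl member a ring carbon is bonded to S2, and the bromine stands on the ring carbon para to that atom. In the (trimethylsilyl)methyl member a methylene carbon is bonded to S2, and the silicon with its three methyl groups is bonded to that methylene carbon.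

Reactants and products keep the structures optimised at B3LYP-D3(BJ)/def2-SVP, where their harmonic frequencies are computed as well; two reaction energies within 1.0 kcal/mol of each other are too close to call; otherwise the more negative one is named as the lower; only the kind of energy changes; level and medium stay B3LYP-D3(BJ)/def2-SVP and the gas phase; for both members the reaction energy is taken between the separate, relaxed molecules of the two sides, right-hand side less left-hand side; the conditions behind a free energy are an ideal gas at 1 atm for each molecule, and 298.15 K; two molecules end as one in both reactions: translation and rotation are given up for vibration, a loss of entropy that the free energy counts and the electronic energy does not. In electronic energy, -21.9 kcal/mol is computed as the reaction energy of the 4-bromophenyl member, -24.9 kcal/mol as that of the (trimethylsilyl)methyl member: a difference of 3.0 kcal/mol, and the (trimethylsilyl)methyl member lies lower. In free energy the reaction energy of the 4-bromophenyl member is -6.5 kcal/mol and that of the (trimethylsilyl)methyl member -9.3 kcal/mol; the difference comes to 2.8 kcal/mol, and the lower value belongs to the (trimethylsilyl)methyl member. The (trimethylsilyl)methyl member's reaction energy less the 4-bromophenyl member's equals the energy of an exchange on paper, in which the (trimethylsilyl)methyl member's reaction runs forwards and the 4-bromophenyl member's backwards. From electronic energy to free energy, +15.4 kcal/mol is the shift of the 4-bromophenyl member's reaction energy and +15.6 kcal/mol that of the (trimethylsilyl)methyl member's; the difference between the two changes by 0.2 kcal/mol, from -3.0 kcal/mol to -2.8 kcal/mol. From 172 reactions of this class 217 pairs were formed and counted: a pair's difference changes by a median of 0.4 kcal/mol, against 14.9 kcal/mol for a reaction energy alone, both as sizes; in eight pairs out of ten the change is 0.8 kcal/mol or less; of 144 pairs with a lower member in electronic energy, that member is still the lower in free energy in 135, the other one in none, and the call is too close in 9; that count includes this pair. Given a further pair from this class, take the difference in free energy to be its value in electronic energy: within 0.8 kcal/mol of that value eight times out of ten; the ranking is kept in 135 of 144 ranked pairs; for a single reaction energy the median shift is 14.9 kcal/mol, two times the difference's 0.4 kcal/mol or more; the 0.8 kcal/mol reflects how the differences scatter, not how accurate the harmonic treatment is. For this pair the rule is off by 0.2 kcal/mol, a miss within the 0.8 kcal/mol that covers eight pairs in ten; in electronic energy as in free energy, the lower reaction energy belongs to the (trimethylsilyl)methyl member.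

How often such an estimate holds was counted on some computed cases of the class; for further cases it may hold less often.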